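Bonds to make and break in `N#C[C:9]1(C#N)[CH2:7][N:4]1c1cccc([N+](=O)[O-])c1>>N#C[C-:9](C#N)[N+:4](c1cccc([N+](=O)[O-])c1)=[CH2:7]`: C9-C7 breaks and N4-C7 rises to a double bond. That is the full list. No new connection forms between atoms that were apart. N4 and C7 are already joined in the reactant, and as drawn that pair changes only its bond order. Note to self: read the drawing slowly, the labels are easy to mix up here.

The reactant contains a three-membered ring of one nitrogen and two carbons. N4 is the ring nitrogen. It carries the aryl group, a phenyl ring with a nitro group meta to N4. C9 is the ring carbon with both cyano groups on it, and C7 is the ring's methylene carbon, with two hydrogens and nothing else outside the ring. So N4 has three single bonds, two in the ring and one to the aryl group, plus a lone pair.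

Now the right-hand side. The ring is gone, and the three atoms form an open chain, C9 to N4 to C7, with N4 in the middle. N4 stays bonded to C9 as drawn, and it still carries the aryl group. C7 is now a terminal methylene, double-bonded to N4. The formal charges are new: plus on N4, minus on C9. The molecule as a whole stays neutral, with the same atoms on both sides, so this is an isomerisation of one molecule and there is no partner to track. The nitro group and the two cyano groups appear unchanged on both sides.

Arrow bookkeeping, as drawn: the electron pair of C9-C7 ends up on C9 as its lone pair, and the lone pair of N4 becomes the second bond of N4-C7.

What I want from the calculation is the height of the saddle point between the ring and the open chain.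

Energies are electronic, at B3LYP-D3(BJ)/def2-SVP; the barrier is counted from the minimum at the reactant end of the path; each number in a solvent rests on single points at the gas-phase geometries and is set against the gas phase; 0.5 kcal/mol or less counts as about the same.

For this ring opening the calculation finds a barrier of 25.3 kcal/mol in the gas phase.

In the conductor-like model acetonitrile lowers the barrier by 2.2 kcal/mol and toluene lowers it by 1.0 kcal/mol.

In SMD acetonitrile lowers the barrier by 2.1 kcal/mol and toluene lowers it by 1.3 kcal/mol.

For each solvent the two continuum models, the conductor-like one and SMD, give barriers within 0.5 kcal/mol of each other.

By charge is meant the IAO charge.

The labelled atoms as drawn are C9, the carbon with both cyano groups, C7, the methylene carbon, and N4, the nitrogen with the aryl group, and at them C9-C7 breaks and N4-C7 rises to a double bond.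

The labelled atoms bear 0.16 e less charge, whatever its sign, at the transition state than at the reactant end of the path.

Of every 100 steps computed alike whose labelled atoms bear over 0.10 e less charge, signs aside, at the transition state, acetonitrile in the conductor-like model lowers the barrier in 31, leaves it about the same in 37 and raises it in 32: this step is one of the 31 with the lower barrier; in SMD acetonitrile lowers this step's barrier. This step's gas-phase barrier is better taken from ωB97M-V/def2-TZVP, which on the same geometries gives 33.5 kcal/mol.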